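`Br[C:2]#[N+:7][O-:4].CN(C)/[CH:8]=[CH:9]/C=O`

Five atoms make up the ring in which the bonds change: C2, N7 and O4 from one molecule, C8 and C9 from the other. In `Br[C:2]#[N+:7][O-:4]`, C2 carries a bromine atom and a triple bond to N7. N7 bears a formal positive charge and a single bond to O4, which bears a formal negative charge. C2 and O4 are the two ends of the three-atom unit that enters the ring, and neither end carries a hydrogen atom. The other molecule, `CN(C)/[CH:8]=[CH:9]/C=O`, is an aldehyde with a carbon-carbon double bond between C8 and C9. C8 carries a dimethylamino group and one hydrogen atom, with the amino nitrogen bonded directly to C8. C9 carries a formyl group and one hydrogen atom, with the aldehyde carbon bonded directly to C9.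

Two bonds form in this step: C2-C9 joins the carbon end of the three-atom unit to the formyl-bearing carbon, and O4-C8 joins its oxygen end to the amino-bearing carbon. In the same step, C2-N7 drops to a double bond and C9-C8 drops to a single bond.

The product, `CN(C)[C@@H:8]1[O:4][N:7]=[C:2](Br)[C@H:9]1C=O`, contains a five-membered ring. Its ring runs from O4 through N7, C2, C9 and C8 back to O4, and its one double bond lies between C2 and N7. The bromine atom stays on C2. The formyl group stays on C9, which now stands between C2 and C8. The dimethylamino group stays on C8, which is now bonded to O4 as well. C8 and C9 each keep one hydrogen atom and are stereocentres in the product as drawn.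

This reaction's class has a card, which rests on 40 reactions of our own computing; each is, as drawn, a 1,3-dipolar cycloaddition of a nitrile oxide to an alkene, and has a path that joins its two ends; all of them pair a nitrile oxide with an (E)-1,2-disubstituted alkene, come from parent structures in which the group on the nitrile oxide's carbon and the (E) group on the beta carbon of the enal are varied, and have 9 to 11 non-hydrogen atoms in all. The level is ωB97M-V/def2-TZVP//B3LYP-D3(BJ)/def2-SVP in the gas phase, the energies are electronic, and a barrier counts from the separated molecules. The card's median barrier is 11.9 kcal/mol, and eight of ten of its barriers lie between 8.7 kcal/mol and 16.8 kcal/mol. Tried on its own members, each left out in turn, the median of the others misses the calculated barrier by 2.6 kcal/mol on the mean; 45% of these estimates lie within two kcal/mol. The card's estimate for this reaction, made without it, comes to 11.9 kcal/mol. The barrier from the calculation itself is 8.2 kcal/mol. That lies under the lower end of the span of the card's middle eight tenths. The estimate came out 3.7 kcal/mol too high, a miss larger than the card's mean error of 2.6 kcal/mol. At the saddle point, for C2-C9 eight of ten of the card's reactions have 2.07 Å to 2.26 Å, the card estimates 2.17 Å, and the calculation gives 2.22 Å; for O4-C8 eight of ten of the card's reactions have 2.21 Å to 2.47 Å, the card estimates 2.35 Å, and the calculation gives 2.60 Å. As judged by how far its bonds have changed, the saddle point is early.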